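`C[N+:3](C)([C@@H:7](C1OCCO1)[CH:1]=[CH2:2])[O-:9]>>C[N:3](C)[O:9][CH2:2]/[CH:1]=[CH:7]/C1OCCO1`

`CC[C@H:7]([CH:1]=[CH2:2])[N+:3](C)(C)[O-:9]>>CC/[CH:7]=[CH:1]/[CH2:2][O:9][N:3](C)C`

The two reactions drawn here belong to one class: read from left to right, each is a [2,3]-Meisenheimer rearrangement of an allylic amine oxide.

One change between the two structures: the group on C7, itself an atom that loses a bond. The 1,3-dioxolan-2-yl member carries a five-membered ring there, with two oxygens, joined through the carbon between them. The ethyl member carries a two-carbon chain there, joined through its methylene carbon. Everything else in the drawings is shared. Each reactant is an amine oxide: N3 holds two methyl groups, C7 and O9, with a formal positive charge on N3 and a formal negative charge on O9. C7 also bears one hydrogen and C1, and C1 is doubly bonded to the terminal methylene carbon C2.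

Bond changes, the same for both members: C2-O9 forms and C7-N3 breaks; C2-C1 drops to a single bond and C1-C7 rises to a double bond. The group on C7 keeps all its own bonds. Each product is a neutral hydroxylamine ether: N3, with its two methyl groups, is bonded to O9, O9 to C2, C2 to C1, and the alkene between C1 and C7 is drawn trans.

No lower barrier is named where the two lie within 1.0 kcal/mol; for either member a barrier is the height above the reactant at its lowest located minimum; no structure is optimised anew for either level: the geometries are those of B3LYP-D3(BJ)/def2-SVP; electronic energy and the gas phase apply to every barrier here.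

At B3LYP-D3(BJ)/def2-SVP, the 1,3-dioxolan-2-yl member has a barrier of 9.7 kcal/mol and the ethyl member one of 10.6 kcal/mol, a gap of 0.9 kcal/mol: too close to call.

The 1,3-dioxolan-2-yl member's barrier stands at 12.0 kcal/mol and the ethyl member's at 13.1 kcal/mol at B3LYP-D3(BJ)/def2-TZVP; the 1,3-dioxolan-2-yl member's is the lower by 1.1 kcal/mol.

The barriers move by +2.3 kcal/mol for the 1,3-dioxolan-2-yl member and by +2.5 kcal/mol for the ethyl member between B3LYP-D3(BJ)/def2-SVP and B3LYP-D3(BJ)/def2-TZVP; the gap between the two, counted as the ethyl member's barrier less the 1,3-dioxolan-2-yl member's, changes from +0.9 kcal/mol to +1.1 kcal/mol, by 0.2 kcal/mol.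

With 196 pairs of 103 reactions of this class counted, a gap moves by 0.5 kcal/mol in the median where a barrier moves by 2.4 kcal/mol (sizes alone), and by 1.2 kcal/mol or less in eight pairs of ten; the order that is called at B3LYP-D3(BJ)/def2-SVP, in 110 pairs, stands at B3LYP-D3(BJ)/def2-TZVP in 96, is turned round in none and is too close to call in 14; this pair is among those counted.

Turning to a further pair of the class, carry the gap over from B3LYP-D3(BJ)/def2-SVP to B3LYP-D3(BJ)/def2-TZVP unchanged and allow 1.2 kcal/mol, which covers eight cases of ten; a barrier by itself moves by 2.4 kcal/mol in the median, at least twice as far as a gap (0.5 kcal/mol); these numbers are on the change of level alone, not on how true either level is.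

Here the gap moves by 0.2 kcal/mol, which is within the allowance of 1.2 kcal/mol; the order of the two is too close to call at B3LYP-D3(BJ)/def2-SVP and called at B3LYP-D3(BJ)/def2-TZVP, with the 1,3-dioxolan-2-yl member the lower.

How often such an estimate holds was counted on some computed cases of the class; for further cases it may hold less often.

The barriers are better taken from ωB97M-V/def2-TZVP, which on the same geometries gives 20.7 kcal/mol for the 1,3-dioxolan-2-yl member and 21.1 kcal/mol for the ethyl member.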